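Let's start with what has to happen to the bonds in `COc1ccccc1[N+:8]([BH-:6](C)C)=[CH2:4]>>COc1ccccc1[N:8]([B:6](C)C)[CH3:4]`: H6-C4 forms and B6-H6 breaks. As drawn, from left to right, this step is a hydride shift from boron to carbon in the Lewis adduct of a borane and an imine. The step starts from the Lewis adduct of the borane and the imine, and the B-N bond stays; the saddle point and the path are computed here for that adduct alone, in the gas phase.

Look at the drawing with me. On the left, N8 carries the aryl ring with its methoxy group, the boron atom B6 and a double bond to the methylene end C4, while B6 holds two methyl groups and H6. N8 bears a formal plus charge and B6 a formal minus charge. On the right both formal charges are gone, C4-N8 drops to a single bond, and C4 with the former H6 on it is a methyl group on N8.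

What is open here? How high is the barrier for H6 to travel from B6 to C4? And when somebody quotes you that barrier, which kind of energy is it, and where does the count start?

You need a convention before any number: what follows is electronic energy at ωB97M-V/def2-TZVP on geometries from B3LYP-D3(BJ)/def2-SVP in the gas phase, with each barrier counted from the reactant at its lowest located minimum, wherever nothing else is named. On that footing, the move of H6 faces a 26.7 kcal/mol barrier in electronic energy above the reactant at its lowest located minimum at ωB97M-V/def2-TZVP//B3LYP-D3(BJ)/def2-SVP in the gas phase.

Now walk with me through the kinds of energy, one at a time. What happens once the vibrations enter? The calculation has a 25.2 kcal/mol barrier in electronic energy with zero-point energy above the reactant at its lowest located minimum at ωB97M-V/def2-TZVP//B3LYP-D3(BJ)/def2-SVP in the gas phase. The next kind along brings a 25.2 kcal/mol barrier in enthalpy above the reactant at its lowest located minimum at ωB97M-V/def2-TZVP//B3LYP-D3(BJ)/def2-SVP in the gas phase. Then comes a 25.5 kcal/mol barrier in free energy (harmonic, 1 atm) above the reactant at its lowest located minimum at ωB97M-V/def2-TZVP//B3LYP-D3(BJ)/def2-SVP in the gas phase.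

What about the soft vibrations? One treatment gives each vibration an entropy between that of a harmonic oscillator and that of a free rotor, the softer the vibration, the closer to the rotor, and zero-point energy and enthalpy stay harmonic. With that treatment you get a 25.3 kcal/mol barrier in free energy (low modes after Grimme, 1 atm) above the reactant at its lowest located minimum at ωB97M-V/def2-TZVP//B3LYP-D3(BJ)/def2-SVP in the gas phase.

And the standard state? Change it, and the harmonic treatment gives a 25.5 kcal/mol barrier in free energy (harmonic, 1 M) above the reactant at its lowest located minimum at ωB97M-V/def2-TZVP//B3LYP-D3(BJ)/def2-SVP in the gas phase. The treatment of the soft vibrations gives a 25.3 kcal/mol barrier in free energy (low modes after Grimme, 1 M) above the reactant at its lowest located minimum at ωB97M-V/def2-TZVP//B3LYP-D3(BJ)/def2-SVP in the gas phase.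

Where else can a count start? The path has a minimum at its reactant end, and that is a starting point of its own. Counted that way, you have a 23.8 kcal/mol barrier in electronic energy above the minimum at the reactant end of the path at ωB97M-V/def2-TZVP//B3LYP-D3(BJ)/def2-SVP in the gas phase.

Finally, where does the step lead you? The path ends with a -40.7 kcal/mol reaction energy in electronic energy between the minima at the two ends of the path at ωB97M-V/def2-TZVP//B3LYP-D3(BJ)/def2-SVP in the gas phase. The calculation also has a -41.1 kcal/mol reaction energy in electronic energy between the minima at the two ends of the path at B3LYP-D3(BJ)/def2-SVP in the gas phase.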